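Start with the groups at the reacting atoms. One molecule, `[CH2:7]=[C:8]=O`, is the parent ketene: C7 is a methylene end with two hydrogens, and C8 is its central carbon, double-bonded to C7 and to oxygen. The other molecule, `C[Si](C)(C)[CH:1]=[C:9]=O`, is trimethylsilylketene: C1 carries one hydrogen and the trimethylsilyl group, attached through a carbon-silicon bond, and C9 is its central carbon, double-bonded to C1 and to oxygen. Drawn with labels, the step is `O=[C:8]=[CH2:7].C[Si](C)(C)[CH:1]=[C:9]=O>>C[Si](C)(C)[C@@H:1]1[C:8](=O)[CH2:7][C:9]1=O`. As drawn, from left to right, this step is a [2+2] cycloaddition of two ketenes to a cyclobutane-1,3-dione. The product, `C[Si](C)(C)[CH:1]1[C:8](=O)[CH2:7][C:9]1=O`, is a four-membered carbon ring with two ketone groups. Two bonds form: C7-C9 forms between the methylene end of the parent ketene and the central carbon of the silylated ketene, and C8-C1 forms between the central carbon of the parent ketene and the silicon-bearing carbon. C7-C8 drops to a single bond, and C1-C9 drops to a single bond. Two ring carbons come from each ketene, and the two from one ketene are neighbours in the ring. C8 and C9 are the ketone carbons, each bonded to both C7 and C1. Electronic energies in the gas phase are used throughout; a reaction energy is the difference between the separate, relaxed molecules of the two sides; the geometries come from B3LYP-D3(BJ)/def2-SVP and stay the same at both levels. This step's reaction energy is -23.9 kcal/mol at B3LYP-D3(BJ)/def2-SVP and -16.4 kcal/mol at B3LYP-D3(BJ)/def2-TZVP; that is a shift of +7.5 kcal/mol. For this class (52 counted steps), shifts run from +6.0 kcal/mol to +8.0 kcal/mol in eight cases of ten, with a median of +6.9 kcal/mol; this step is not among those counted; it lies inside that span. With a further step of this class in hand, the reaction energy at B3LYP-D3(BJ)/def2-TZVP is estimated as the one at B3LYP-D3(BJ)/def2-SVP plus 6.9 kcal/mol, with a margin of 1.1 kcal/mol, that span's farthest reach from its median; it is the shift's spread that the margin measures: how near either level comes to the true value is another matter. For this step the rule yields -23.9 kcal/mol plus 6.9 kcal/mol, that is -17.0 kcal/mol, against -16.4 kcal/mol at B3LYP-D3(BJ)/def2-TZVP, a gap of 0.6 kcal/mol, inside the margin. On the same geometries the more reliable ωB97M-V/def2-TZVP gives this step a reaction energy of -21.9 kcal/mol.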